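A: Take `CO[C:9]1=[N:7][C@@H:2](c2ccoc2)[CH2:1]1>>CO[C:9](/[N:7]=[CH:2]/c1ccoc1)=[CH2:1]`. C9 carries a methoxy group, C2 carries a furan ring and one hydrogen, and C1 is a methylene group.

B: And the skeleton that holds them?

A: The reactant contains a four-membered ring with one nitrogen in it. The product on the right is an open chain.

B: Which bonds have to change to get there?

A: C1-C2 breaks. C1-C9 rises to a double bond, and N7-C2 rises to a double bond. C9-N7 drops to a single bond. The methoxy group stays on C9, and the furan ring stays on C2.

A: As drawn, from left to right, this step is a four-electron ring opening of a 1-azetine.

B: Then three things are open. How high is the saddle point between the two structures, and does that figure change with the kind of energy? From which point is it counted? Where does the step end, measured from its start?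

A: We need a convention for the energies. Here, energies are given in electronic energy at ωB97M-V/def2-TZVP//B3LYP-D3(BJ)/def2-SVP in the gas phase, unless something else is named, and a barrier is counted from the reactant at its lowest located minimum.

B: So what is the height on that footing?

A: The calculation gives a barrier of 33.8 kcal/mol in electronic energy above the reactant at its lowest located minimum at ωB97M-V/def2-TZVP//B3LYP-D3(BJ)/def2-SVP in the gas phase.

B: Now take the next kind of energy. What happens once zero-point energy enters?

A: That count becomes a barrier of 32.1 kcal/mol in electronic energy with zero-point energy above the reactant at its lowest located minimum at ωB97M-V/def2-TZVP//B3LYP-D3(BJ)/def2-SVP in the gas phase.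

B: Enthalpy next?

A: Yes, and the saddle point then stands at a barrier of 32.1 kcal/mol in enthalpy above the reactant at its lowest located minimum at ωB97M-V/def2-TZVP//B3LYP-D3(BJ)/def2-SVP in the gas phase.

B: And free energy, with every mode treated as harmonic?

A: The computed figure is a barrier of 32.3 kcal/mol in free energy (harmonic, 1 atm) above the reactant at its lowest located minimum at ωB97M-V/def2-TZVP//B3LYP-D3(BJ)/def2-SVP in the gas phase.

B: What about the low modes, handled by Grimme's treatment?

A: With that treatment the result is a barrier of 32.1 kcal/mol in free energy (low modes after Grimme, 1 atm) above the reactant at its lowest located minimum at ωB97M-V/def2-TZVP//B3LYP-D3(BJ)/def2-SVP in the gas phase.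

B: Those two free energies refer to a reference pressure. What exactly is a standard state?

A: For a dissolved substance, the standard state is the reference concentration at which its free energy is quoted.

B: Then what happens on the molar standard state?

A: The harmonic treatment gives a barrier of 32.3 kcal/mol in free energy (harmonic, 1 M) above the reactant at its lowest located minimum at ωB97M-V/def2-TZVP//B3LYP-D3(BJ)/def2-SVP in the gas phase. The Grimme treatment gives a barrier of 32.1 kcal/mol in free energy (low modes after Grimme, 1 M) above the reactant at its lowest located minimum at ωB97M-V/def2-TZVP//B3LYP-D3(BJ)/def2-SVP in the gas phase.

B: Now the zero of the count. Everything so far starts from the reactant at its lowest located minimum. What other starting point is there?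

A: The step has one reactant, and the path itself begins in a minimum at that end.

B: What does the count from there come to?

A: The calculation has a barrier of 33.8 kcal/mol in electronic energy above the minimum at the reactant end of the path at ωB97M-V/def2-TZVP//B3LYP-D3(BJ)/def2-SVP in the gas phase.

B: And where does the step lead?

A: The path shows a reaction energy in electronic energy between the minima at the two ends of the path at B3LYP-D3(BJ)/def2-SVP in the gas phase that comes to -1.3 kcal/mol. It also shows a reaction energy in electronic energy between the minima at the two ends of the path at ωB97M-V/def2-TZVP//B3LYP-D3(BJ)/def2-SVP in the gas phase that comes to 5.4 kcal/mol.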